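`CC(=O)c1ccc([C:1]2=[CH:7][CH2:5][C:6](=O)[O:9][CH2:3]2)cc1`

An aryl group sits on C1 of `CC(=O)c1ccc([C:1]2=[CH:7][CH2:5][C:6](=O)[O:9][CH2:3]2)cc1`, and an acetyl group occupies the para position of that aryl group. The ring is six-membered and holds an ester link and one carbon-carbon double bond. C1 is double-bonded to C7, and C7 is joined to the methylene carbon C5. C5 is bonded to the carbonyl carbon C6, C6 to the ring oxygen O9, and O9 to the other methylene carbon C3, which closes the ring at C1. Two bonds break, C5-C6 and C3-O9. C5-C7 rises to a double bond, C1-C3 rises to a double bond, and C7-C1 drops to a single bond. O9-C6 rises to a double bond, and C6 leaves as the centre of carbon dioxide, `O=C=O`. The carbons C3, C1, C7 and C5 end up in the diene `[CH2:5]=[CH:7][C:1](=[CH2:3])c1ccc(C(C)=O)cc1`, with the aryl group still on C1.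

The step drawn here, read from left to right, is a retro-hetero-Diels-Alder loss of carbon dioxide from a 3,6-dihydro-2-pyranone to a diene.

The forecaster argued that the two breaking bonds would differ. It reasoned that breaking C3-O9 would place negative charge on a nascent carboxylate and positive charge on C3 and C1, but it was mistaken about C1, since an allyl cation carries its charge on its end carbons, here C3 and C7. It wrongly thought that the aryl group at C1 could delocalize this positive charge, with the para acetyl group weakening that support somewhat; in fact the charge cannot spread into a group on the middle carbon of an allyl cation. The forecaster judged that C5-C6 would have no comparable polar help. C3-O9 was thought to lengthen first, with C5-C6 following. The forecaster pictured the electrons moving in a cycle through one transition state. It expected the two cleavages to unfold in a single continuous descent, so the path should run in one stage. The forecaster expected a late transition state that would resemble the separating fragments more than the intact ring, because much bond breaking would have to occur before carbon dioxide could relax toward linearity. The forecaster reasoned that the driving force would be limited to the stability of carbon dioxide and the conjugation of the new diene with the aryl ring. It judged that such a loss of carbon dioxide would need strong heating, so the barrier should be high.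

What follows is electronic energy at B3LYP-D3(BJ)/def2-SVP in the gas phase wherever nothing else is named, with each barrier counted from the minimum at the reactant end of the path. The charges are IAO charges and the bond orders are of Wiberg's kind, in the IAO basis.

On the climb, the two ring bonds that break are the ones to look at. At 26% of the stretch of the path in which the bonds change the electronic energy at B3LYP-D3(BJ)/def2-SVP in the gas phase is 30.1 kcal/mol above the minimum at the reactant end of the path, with C5-C6 at 1.59 Å (bond order 0.87), C3-O9 at 1.90 Å (0.67). The same two bonds come next, at the highest point of the profile. At 52% of that stretch the energy is 41.0 kcal/mol, with C5-C6 at 1.81 Å (bond order 0.57), C3-O9 at 2.14 Å (0.30). The point at 52% of that stretch is not the path's end: its energy stands 40.6 kcal/mol above the minimum at the product end of the path. The whole step comes with a reaction energy of 0.4 kcal/mol in electronic energy between the minima at the two ends of the path at B3LYP-D3(BJ)/def2-SVP in the gas phase.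

Where does the transition state lie? The transition state lies at 52% of the stretch of the path in which the bonds change. As for the place of the saddle point, the blind forecast that the transition state would be late does not hold: judged by how far the bond changes have come, the transition state is central.

How high is the climb as a whole? The calculation gives a 41.0 kcal/mol barrier in electronic energy above the minimum at the reactant end of the path at B3LYP-D3(BJ)/def2-SVP in the gas phase. Next to it stands a 46.1 kcal/mol barrier in electronic energy above the minimum at the reactant end of the path at ωB97M-V/def2-TZVP//B3LYP-D3(BJ)/def2-SVP in the gas phase. The blind forecast of 43.0 kcal/mol for the barrier in electronic energy above the minimum at the reactant end of the path at B3LYP-D3(BJ)/def2-SVP in the gas phase lies 2.0 kcal/mol over the calculated value and counts as a hit.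

Do the two ring bonds change together or one after the other? C3-O9 is further along than C5-C6 at the transition state. C3-O9 is half changed at 41% of the stretch of the path in which the bonds change, while C5-C6 is half changed at 58% of that stretch. The blind forecast that C3-O9 would change before C5-C6 along the path holds: along the path C5-C6 lags behind C3-O9.

The shape of the profile comes next. The forecast that the path would run in one stage holds: the path has a single stage.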